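The bonds to be made and broken in `CC[C:2]([N-:8][N+:6]#[C:1]C)=[C:10](C)[CH3:3]>>CC/[C:2](=[N:8]/[N:6]=[CH:1]/C)[C:10](C)=[CH2:3]` are H3-C1, which forms, and H3-C3, which breaks. The step drawn here, read from left to right, is a [1,6] shift of hydrogen from a methyl group, cis to the dipole on the far carbon of the vinyl group, to the nitrile carbon of an N-vinyl nitrile imine, giving an azine. This shift is one of two rival steps of this nitrile imine, and this calculation does not show it to beat the other, ring closure to a 4H-pyrazole. The reactant `C[C:1]#[N+:6][N-:8][C:2](CC)=[C:10](C)[CH3:3]` is an open-chain molecule with a formal positive charge on N6 and a formal negative charge on N8. C1 is triply bonded to N6, carries a methyl group and has no hydrogen of its own. N8 stands on C2, the near carbon of the vinyl group, and C2 carries an ethyl group. A double bond joins C2 to C10, the far carbon, which bears two methyl groups. H3 belongs to one of these, the methyl group whose carbon is C3. C3 and C1 are the two ends of a chain of six atoms, running through C10, C2, N8 and N6. The product `[CH2:3]=[C:10](C)/[C:2](CC)=[N:8]\[N:6]=[CH:1]\C` is an azine with no formal charge. The former H3 stands on C1 in this molecule, and N6-C1 drops to a double bond. C2-N8 rises to a double bond, and C10-C2 drops to a single bond. C3-C10 rises to a double bond, and C3 is now a methylene end. Everything here is at B3LYP-D3(BJ)/def2-SVP in the gas phase, the geometries and harmonic frequencies too; for both reaction energies the reactant side's energy is taken off the product side's: a difference between the reactant and the product, each at its lowest located minimum; in this class one molecule becomes another; for the free energies every species is an ideal gas at 1 atm and 298.15 K; the entropy term is minus the temperature times the change of entropy, product side less reactant side, a plus sign for entropy lost. This step's reaction energy is -19.0 kcal/mol in electronic energy and -17.7 kcal/mol in free energy: a correction of +1.3 kcal/mol. The number of molecules stays the same, so translation and nearly all rotation carry over: the entropy term alone comes to +1.3 kcal/mol. Over 17,607 computed steps of every class in which one molecule becomes another (up to 26 non-hydrogen atoms), the correction has a median of +0.1 kcal/mol, and four in five lie between -1.6 kcal/mol and +3.1 kcal/mol; a step of an unknown class can go by the rule by the count of molecules: its electronic reaction energy alone, with a margin of 3.0 kcal/mol. In this one class 99 steps are counted: median correction +1.4 kcal/mol, four fifths of them between +0.6 kcal/mol and +2.5 kcal/mol; the step told here stands inside that range. The reaction energy in free energy of a further step of this class is estimated as its electronic reaction energy plus 1.4 kcal/mol, the margin being 1.1 kcal/mol, and at least four in five of the counted corrections lie that near the median; a margin here is on the correction alone, not on the reaction energy's own accuracy; this class's margin exceeds half of its median correction (1.1 kcal/mol against 1.4 kcal/mol): four in five counted steps are corrected the same way, by anything from +0.6 kcal/mol to +2.5 kcal/mol, so the class's rule gives the sign rather than the amount. Worked on this step, the rule by the count of molecules keeps -19.0 kcal/mol; the calculation has -17.7 kcal/mol; the two lie 1.3 kcal/mol apart, inside the count's margin of 3.0 kcal/mol. By the class's rule the estimate is -19.0 kcal/mol plus 1.4 kcal/mol, or -17.6 kcal/mol: a gap of 0.1 kcal/mol to the computed -17.7 kcal/mol, inside that rule's margin of 1.1 kcal/mol; here the class's rule comes nearer. With the geometries unchanged, a better level, ωB97M-V/def2-TZVP, gives this step an electronic reaction energy of -27.3 kcal/mol.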